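Look first at what hangs on the reacting atoms. The azide `N#CC[N:2]=[N+:4]=[N-:7]` carries a cyanomethyl group on N2, while N7 is its free end. In the alkyne `COC(=O)[C:1]#[C:6]C(F)(F)F` the ester group sits on C1 and the trifluoromethyl group on C6. Which bonds must change? N2-C1 forms and N7-C6 forms, and the outcome is the triazole `COC(=O)c1c(C(F)(F)F)nnn1CC#N`, a five-membered ring as drawn.

What would you say with only these drawings in hand? The forecaster reasoned that two pi bonds would be traded for two sigma bonds in a ring with extra stabilisation. It thought that the loss of the energy-rich azide group should push the reaction energy further toward release. For the barrier, the forecaster argued that the two acceptor groups on the alkyne should make it a good partner for the nucleophilic end of the azide. It expected the cyanomethyl group to damp the azide and to work against that help. The forecaster judged that the pairing of the free nitrogen end with the carbon next to the trifluoromethyl group would be electronically sensible.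

Now you need an energy, and with it a convention: unless something else is named, an energy here is an electronic energy at ωB97M-V/def2-TZVP on geometries from B3LYP-D3(BJ)/def2-SVP in the gas phase, and a barrier is counted from the separated molecules. For the saddle point the calculation finds a 13.9 kcal/mol barrier in electronic energy above the separated molecules at ωB97M-V/def2-TZVP//B3LYP-D3(BJ)/def2-SVP in the gas phase. On the height of the climb, the blind forecast of 22.0 kcal/mol for the barrier in electronic energy above the separated molecules at ωB97M-V/def2-TZVP//B3LYP-D3(BJ)/def2-SVP in the gas phase was 8.1 kcal/mol too high. The blind forecast of -55.0 kcal/mol for the reaction energy in electronic energy between the separate, relaxed molecules of the two sides at ωB97M-V/def2-TZVP//B3LYP-D3(BJ)/def2-SVP in the gas phase was 27.0 kcal/mol too high.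

Is that the only number you may call the barrier? Walk through the kinds of energy with me. With the vibrations in their ground state, going from electronic energy to electronic energy with zero-point energy at B3LYP-D3(BJ)/def2-SVP in the gas phase moves the barrier, counted from the separated molecules, by 0.8 kcal/mol, which counts as about the same. One step on, going from electronic energy to enthalpy at B3LYP-D3(BJ)/def2-SVP in the gas phase moves the barrier, counted from the separated molecules, by 0.3 kcal/mol, which counts as about the same. Then comes the free energy, where the computed result is a 29.7 kcal/mol barrier in free energy (harmonic, 1 atm) above the separated molecules at ωB97M-V/def2-TZVP//B3LYP-D3(BJ)/def2-SVP in the gas phase. How are the softest vibrations handled? Treating them differently leaves you with a 29.5 kcal/mol barrier in free energy (low modes after Grimme, 1 atm) above the separated molecules at ωB97M-V/def2-TZVP//B3LYP-D3(BJ)/def2-SVP in the gas phase. What remains is the standard state. For dissolved species, a free energy is referred by convention to each species at a concentration of one mole per litre and not to a gas at atmospheric pressure. With that reference, the same saddle point has a 27.8 kcal/mol barrier in free energy (harmonic, 1 M) above the separated molecules at ωB97M-V/def2-TZVP//B3LYP-D3(BJ)/def2-SVP in the gas phase.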